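Look at the two reactions as drawn before you think about any energy. The methyl member is `[H]/N=[CH:5]/C.O[OH:6]>>[H]/N=[C:5](/C)[O:6]O.[H][H]`, and the amino member is `[H]/N=[CH:5]/N.O[OH:6]>>[H][H].[H]/N=[C:5](/N)[O:6]O`. What is common to both? The peroxide partner `O[OH:6]` is the same, and C5 carries the imino nitrogen and H5 in each. In the reactants C5 is bonded to H5 and O6 to H6. In the products C5 is bonded to O6 and H6 to H5. Four atoms, C5, H5, H6 and O6, make up the ring of reacting atoms at the transition state.

Where does the one change sit? It sits directly on C5, an atom that takes part in two of the changing bonds: a methyl group in `[H]/N=C/C`, an amino group in `[H]/N=C/N`.

What would you say from the structures alone? The forecaster pictured H5 as hydride-like and H6 as proton-like. The forecaster reasoned that C5 would be stripped of electron density at the saddle point. It reasoned that whatever stabilises positive character on C5 should bring the barrier down. An amino lone pair was expected to do this strongly by conjugating with C5 and the imino nitrogen, while the methyl group was expected to offer only weak donation. The forecaster judged the opposing effect, a carbon that would accept the incoming oxygen poorly, to be the minor one. The forecaster expected the amino member to have the lower barrier, by a moderate margin.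

Now the conventions: barriers are counted from the separate reactants, each as the data set optimised it on its own; unless something else is named they are given in electronic energy, in the gas phase, at B3LYP-D3/TZVP. The energies are the RGD1 data set's own, at B3LYP-D3/TZVP; the set assigned each saddle point to its reaction with a trained classifier and reports no path followed from any of them at a DFT level; bond orders and charges are ours, at B3LYP-D3(BJ)/def2-SVP on the data set's geometries. On the two barriers side by side: the blind forecast that the amino member would have the lower barrier does not hold: the barrier in electronic energy at B3LYP-D3/TZVP in the gas phase (above the separate reactants, each as the data set optimised it on its own) for the amino member, 71.8 kcal/mol, is higher than that for the methyl member, 67.4 kcal/mol. As for the size of the gap, the blind forecast of 4.0 kcal/mol for the gap by which the amino member would lie below the other, both barriers taken in electronic energy at B3LYP-D3/TZVP in the gas phase (above the separate reactants, each as the data set optimised it on its own), came out 8.4 kcal/mol too large. Stated from one member to the other, the barrier in electronic energy at B3LYP-D3/TZVP in the gas phase (above the separate reactants, each as the data set optimised it on its own) of the amino member lies 4.4 kcal/mol above that of the methyl member.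

Next you look at each saddle point, and for that you need one definition: the bond orders are of Wiberg's kind, in the IAO basis, at B3LYP-D3(BJ)/def2-SVP on the data set's geometries. The changed group stands on C5. Which bond do you ask about at once? C5-H5, the bond that breaks at that carbon: the share of its change in bond order that C5-H5 has made at the transition state of the amino member, 78%, is larger than that at the transition state of the methyl member, 71%. The other bond at C5 is C5-O6, the new bond to the peroxide oxygen. Here C5-O6 has made 34% of its change in bond order at the transition state of the methyl member, and C5-O6 has made 29% of its change in bond order at the transition state of the amino member. Within the methyl member, at the transition state of the methyl member, C5-O6 is less advanced than C5-H5, and at the transition state of the methyl member, C5-O6 is less advanced than O6-H6. Within the amino member, at the transition state of the amino member, C5-O6 is less advanced than C5-H5, and at the transition state of the amino member, C5-O6 is less advanced than H5-H6.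

And the rest of the ring? The computed bond orders say that the two members are about the same in the mean share of their change in bond order that the four forming and breaking bonds have made, the share of its change in bond order that H5-H6 has made, the share of its change in bond order that O6-H6 has made and the synchronicity, all at the transition state. On position, the transition state is central in both members.

Finally, what of the product side? In the calculation the reaction energy in electronic energy at B3LYP-D3/TZVP in the gas phase (between the molecules of the two sides, each as the data set optimised it on its own) for the amino member, 10.7 kcal/mol, is higher than that for the methyl member, 0.1 kcal/mol.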